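Start with the drawn step, `Fc1cc(F)cc([C@@H:1]([CH:5]=[CH2:7])[O:4][C:2](C(F)(F)F)=[NH:6])c1>>Fc1cc(F)cc(/[CH:1]=[CH:5]/[CH2:7][NH:6][C:2](C(F)(F)F)=[O:4])c1`. C1 carries a hydrogen, a phenyl ring with two fluorine atoms, the vinyl group made of C5 and C7, and the oxygen O4. O4 is joined to C2, and C2 carries a trifluoromethyl group and a double bond to N6, which bears one hydrogen. C1 is drawn with defined stereochemistry on the left and as an alkene carbon on the right, with the new alkene drawn trans.

Reading across the arrow, N6-C7 forms and O4-C1 breaks. C2-O4 rises to a double bond and N6-C2 drops to a single bond. C1-C5 rises to a double bond and C5-C7 drops to a single bond. The reacting atoms form a ring of six atoms at the transition state. The step drawn here, read from left to right, is a [3,3]-sigmatropic rearrangement of an allylic imidate to an amide (the Overman type).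

For anyone planning to run this, the plain questions come next. How high is the barrier? From which point on the energy scale is it counted? How far does the number move with the method used on the same structures? And how far does it move with the surroundings?

A barrier means little until its terms are named. Here, unless something else is named, an energy here is an electronic energy at ωB97M-V/def2-TZVP on geometries from B3LYP-D3(BJ)/def2-SVP in the gas phase and a barrier is counted from the reactant at its lowest located minimum. The calculation gives the step a barrier of 32.7 kcal/mol in electronic energy above the reactant at its lowest located minimum at ωB97M-V/def2-TZVP//B3LYP-D3(BJ)/def2-SVP in the gas phase.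

Now the starting point. The minimum at the reactant end of the path is a starting point of its own. The same saddle point also carries a barrier of 32.5 kcal/mol in electronic energy above the minimum at the reactant end of the path at ωB97M-V/def2-TZVP//B3LYP-D3(BJ)/def2-SVP in the gas phase.

Next, keep the structures and swap the method. The barrier in electronic energy above the reactant at its lowest located minimum in the gas phase, always with the saddle point and the minima on both sides as optimised at B3LYP-D3(BJ)/def2-SVP, comes to 26.6 kcal/mol at B3LYP-D3(BJ)/def2-SVP, 27.4 kcal/mol at B3LYP/6-31G(d), 35.6 kcal/mol at M06-2X/6-31G(d), 34.7 kcal/mol at M06-2X/def2-TZVP and 32.7 kcal/mol at ωB97M-V/def2-TZVP. Each of these values can be set against the one from the method that built the geometries. For the first comparison, in electronic energy in the gas phase, the change from B3LYP-D3(BJ)/def2-SVP to B3LYP/6-31G(d)//B3LYP-D3(BJ)/def2-SVP moves the barrier, counted from the reactant at its lowest located minimum, by 0.8 kcal/mol: the two values count as about the same. Then comes a second comparison: in electronic energy in the gas phase, the change from B3LYP-D3(BJ)/def2-SVP to M06-2X/6-31G(d)//B3LYP-D3(BJ)/def2-SVP raises the barrier, counted from the reactant at its lowest located minimum, by 9.0 kcal/mol. The third runs on the same footing: in electronic energy in the gas phase, the change from B3LYP-D3(BJ)/def2-SVP to M06-2X/def2-TZVP//B3LYP-D3(BJ)/def2-SVP raises the barrier, counted from the reactant at its lowest located minimum, by 8.1 kcal/mol.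

Last come the surroundings, with two continuum models for each of two solvents. The barrier, counted from the reactant at its lowest located minimum, falls by 1.2 kcal/mol on the way from the gas phase into a conductor-like polarizable continuum model of toluene, at B3LYP-D3(BJ)/def2-SVP, in electronic energy, and the barrier, counted from the reactant at its lowest located minimum, falls by 1.7 kcal/mol on the way from the gas phase into the SMD (solvation model based on density) continuum model of toluene, at B3LYP-D3(BJ)/def2-SVP, in electronic energy. The other solvent gets the same treatment: the barrier, counted from the reactant at its lowest located minimum, falls by 2.3 kcal/mol on the way from the gas phase into a conductor-like polarizable continuum model of acetonitrile, at B3LYP-D3(BJ)/def2-SVP, in electronic energy, and the barrier, counted from the reactant at its lowest located minimum, falls by 2.8 kcal/mol on the way from the gas phase into the SMD (solvation model based on density) continuum model of acetonitrile, at B3LYP-D3(BJ)/def2-SVP, in electronic energy.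

Where does the step end, with the amide on the right? The step has a -21.9 kcal/mol reaction energy in electronic energy between the minima at the two ends of the path at B3LYP-D3(BJ)/def2-SVP in the gas phase. It also has a -18.4 kcal/mol reaction energy in electronic energy between the minima at the two ends of the path at ωB97M-V/def2-TZVP//B3LYP-D3(BJ)/def2-SVP in the gas phase.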